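In `C[C@@H:5]1[C:9](=O)[CH:3]=[C:6]1c1c(F)c(F)c(F)c(F)c1F>>C/[CH:5]=[C:6](/c1c(F)c(F)c(F)c(F)c1F)[CH:3]=[C:9]=O` one bond has to be broken, C9-C5, and no two atoms that stand apart in the reactant have to be joined. The reactant is a four-membered carbon ring that holds a ketone and one carbon-carbon double bond. C9 is the carbonyl carbon of that ring, bonded to C5 on one side and to C3 on the other. C3 bears a hydrogen and is joined by the ring's double bond to C6. C6 bears a pentafluorophenyl group and is joined by a single bond to C5. C5 is a stereogenic carbon that bears a methyl group and a hydrogen, and it stands between C6 and C9.

C9-C5 breaks, and the ring opens between the carbonyl carbon and the stereogenic carbon. C3-C6 drops to a single bond. C6-C5 rises to a double bond, and C9-C3 rises to a double bond. The product is an open-chain ketene: C9 now bears its oxygen and a double bond to C3 in a cumulated unit, and C5 now bears its methyl group and hydrogen on a new stereogenic double bond to C6.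

The numbers of 40 reactions of our own computing, each, as drawn, an electrocyclic ring opening of a cyclobutenone to a vinylketene, stand together on a card (a summary in numbers, counted over reactions of one class) of this reaction's class; without exception they start from a 4-methylcyclobutenone with a group at position 3; for each the path counted is the one that forms the new stereogenic double bond in the (E) form. A barrier counts from the minimum at the reactant end of the path; all energies are electronic, at ωB97M-V/def2-TZVP//B3LYP-D3(BJ)/def2-SVP in the gas phase. From 28.8 kcal/mol to 32.1 kcal/mol run the middle eight tenths of the card's barriers; the median of all is 31.4 kcal/mol. On its own members, one left out at a time, the card's estimate errs by 1.0 kcal/mol on the mean and stays within two kcal/mol for 78% of them. This reaction's own estimate, made without it, is 31.4 kcal/mol. Calculated, this reaction's barrier is 33.8 kcal/mol. Among the card's barriers this one lies over the upper end of the span that holds eight of ten. At 2.4 kcal/mol too low, the estimate's miss is larger than the card's mean error of 1.0 kcal/mol. At the saddle point, for C9-C5 eight of ten of the card's reactions have 2.09 Å to 2.14 Å, the card estimates 2.11 Å, and the calculation gives 2.13 Å.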